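`COC(=O)[C:1]1=[C:8](F)[C@H:7]2O[C@@H:5]1[CH:6]=[CH:2]2`

What happens, bond by bond, when this oxygen-bridged ester comes apart, and how high is the climb?

Let us begin with the drawing. The reactant has a six-membered carbon ring with an oxygen bridge across it. C1 carries the ester group and C8 carries the fluorine, and those two atoms share a double bond. C8 is bonded to C7 and C1 is bonded to C5, and C7 and C5 are the two carbons that hold the oxygen bridge. On the other side of the ring, C2 and C6 share the second double bond, with C2 bonded to C7 and C6 bonded to C5. Each of C7, C2, C6 and C5 bears one hydrogen.

Here is the reaction as drawn: `COC(=O)[C:1]1=[C:8](F)[C@H:7]2O[C@@H:5]1[CH:6]=[CH:2]2>>COC(=O)[C:1]#[C:8]F.o1[cH:7][cH:2][cH:6][cH:5]1`. As drawn, from left to right, this step is a retro-Diels-Alder loss of an alkyne from a 7-oxanorbornadiene to a furan.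

Compare the two sides and you can list what must change. C7-C8 and C5-C1 break, so the two-carbon unit leaves with its ester group and its fluorine. C1-C8, drawn double on the left, is drawn triple on the right. In the ring that stays, C7-C2 and C6-C5 gain double-bond character, and C2-C6 drops to a single bond.

That much the drawing tells us. Now let us hear how a forecaster would reason from these structures alone. The forecaster reasoned that the ester group on C1 should stabilise the electron density or radical character building at C1 as C5-C1 lengthens, so that bond should stretch first and further. The forecaster expected the fluorine on C8 to do the opposite, so C7-C8 should stay tighter and lag. The forecaster pictured one concerted passage over a single saddle with no intermediate. The forecaster reasoned that the furan ring should begin to pay back as soon as the two bonds stretch, and it concluded that the transition state would be central. The forecaster argued that the recovery of furan should ease the barrier while the fluorinated alkyne should burden it, and it guessed a figure for the climb.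

Now we walk the path in the calculation, and two conventions come along. By bond order is meant the Wiberg bond order in the IAO basis, by charge the IAO charge. Unless something else is named, an energy here is an electronic energy at B3LYP-D3(BJ)/def2-SVP in the gas phase, and a barrier is counted from the minimum at the reactant end of the path.

At each point, keep your eye on the length of a breaking bond and on the bond order it keeps. Start with the pair C7-C8 and C5-C1 partway up. At 52% of the stretch of the path in which the bonds change the electronic energy at B3LYP-D3(BJ)/def2-SVP in the gas phase is 41.4 kcal/mol above the minimum at the reactant end of the path, with C7-C8 at 1.66 Å (bond order 0.74), C5-C1 at 2.56 Å (0.27). Keep those lengths in mind, because we will come back to the same pair.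

Next question: where along this stretch is the saddle itself? The transition state lies at 67% of the stretch of the path in which the bonds change. The height of that saddle comes out as a 42.3 kcal/mol barrier in electronic energy above the minimum at the reactant end of the path at B3LYP-D3(BJ)/def2-SVP in the gas phase. Beside it stands a 50.4 kcal/mol barrier in electronic energy above the minimum at the reactant end of the path at ωB97M-V/def2-TZVP//B3LYP-D3(BJ)/def2-SVP in the gas phase. The blind forecast of 30.0 kcal/mol for the barrier in electronic energy above the minimum at the reactant end of the path at B3LYP-D3(BJ)/def2-SVP in the gas phase came out 12.3 kcal/mol too low. On where the saddle sits, the blind forecast that the transition state would be central does not hold: judged by how far the bond changes have come, the transition state is late.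

Do C5-C1 and C7-C8 change together or one after the other? Look at the saddle again. At the transition state, C5-C1 is further along than C7-C8. To place each bond on the path, take the point where it is midway through its change. C5-C1 is half changed at 33% of the stretch of the path in which the bonds change, and C7-C8 is half changed at 71% of that stretch. The blind forecast that C5-C1 would change before C7-C8 along the path holds: along the path C5-C1 changes before C7-C8.

Now go past the saddle and look at the same two bonds once more, the way you did partway up. At 97% of the stretch of the path in which the bonds change the electronic energy at B3LYP-D3(BJ)/def2-SVP in the gas phase is 32.6 kcal/mol above the minimum at the reactant end of the path, with C7-C8 at 2.39 Å (bond order 0.09), C5-C1 at 2.92 Å (0.03). The point at 97% of that stretch is not the path's end: its energy stands 8.5 kcal/mol above the minimum at the product end of the path. The calculation finds a 24.1 kcal/mol reaction energy in electronic energy between the minima at the two ends of the path at B3LYP-D3(BJ)/def2-SVP in the gas phase.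

And what shape does the whole passage have? The blind forecast that the path would run in one stage holds: along the path the bonds change in one stage.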